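How close can anyone come to this transition state from the drawn structures alone?

Begin with what the forecaster had in hand: the structures, the bonds that change, the level, the medium and the question. It saw no number of the calculation. The reaction as drawn is `c1c(OC)cc2c(c1O)C(C[C@@H:9](C[C@H](C)O)[C@@H:8]2[O:1][C:7](C)=[O:2])=O>>C[C@H](O)C[C:9]1=[CH:8]c2c(c(O)cc(OC)c2)C(=O)C1.[C:7](C)(=[O:1])[OH:2]`.

This is a loss of acetic acid from an acetate.

Now read the labels. C8 carries the acetate group through O1 and is bonded to the aromatic ring. C9, its neighbour, carries H9 and a hydroxypropyl side chain. O2 is the carbonyl oxygen of the acetate group, and C7 is its carbonyl carbon. The aromatic ring also bears a methoxy group and a hydroxyl group, and the fused ring holds a ketone. Between the two sides, O2-H9 forms, while C8-O1 and C9-H9 break. In the products, C8-C9 becomes a double bond, O1-C7 becomes a double bond, and C7-O2 becomes a single bond.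

The forecaster pictured a polarised transition state with partial cationic character on C8. The forecaster reasoned that the benzylic position of C8 should lower the barrier below that of a simple alkyl acetate. The forecaster judged that support to be limited because the methoxy and hydroxyl groups would donate little and the ring ketone would withdraw electron density from the arene. The forecaster thought the ketone would not activate H9. The forecaster expected no support for charge separation in the gas phase. It reasoned that the barrier would be that of a secondary benzylic acetate. The forecaster expected C8-O1 to be greatly stretched at the saddle point, and it reasoned that C9-H9 would be only moderately stretched.

Now the calculation.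

The origin of both geometries and energies is OrbMol v2, a neural network potential. The potential approximates ωB97M-V/def2-TZVPD. A small network taught on related steps at the potential's target DFT level corrected each electronic energy.

Counting starts at the minimum on the reactant side, with gas-phase electronic energy.

Overall the step has a -0.4 kcal/mol reaction energy, between the minima at either end, the products lying together as one complex. For the climb itself the computation shows a 46.2 kcal/mol barrier. The blind guess of 42.0 kcal/mol for the barrier came out 4.2 kcal/mol too low. One starting conformer underlies the barrier.

Next, the bonds. Bond orders are of Wiberg's kind, taken from GFN2-xTB. Inside the acetate group the computed structure has C7-O2 with a bond order of 1.39 at the saddle, beside O1-C7 with a bond order of 1.51. The ring bond between the two carbons carries C8-C9 with a bond order of 1.31. For the bonds that form or break, the picture holds O2-H9 with a bond order of 0.25, C9-H9 with a bond order of 0.53 and C8-O1 with a bond order of 0.20.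

Distances come next, with the forming bond: the saddle point has an O2-H9 separation of 1.47 Å at the saddle point, and beside it stands O2-H9 at 0.98 Å at the product end of the path.

The carbon-oxygen bond appears as C8-O1 at 1.44 Å at the path's reactant end, and then as C8-O1 at 2.17 Å in the transition state. The guess of 2.15 Å for C8-O1 came out 0.02 Å too short.

On the carbon-hydrogen side, the optimised structures have C9-H9 measuring 1.09 Å in the path's first minimum, and then C9-H9 at 1.24 Å in the transition state. The guess of 1.27 Å for C9-H9 ended up 0.03 Å too long. The electronic energies include no zero-point energy, while a hydrogen moves in this step. Not drawn is a hydrogen bond at the start and at the transition state, from a hydroxyl hydrogen to O2.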